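The bonds to make and break are read off `CC(C)(CC#N)[C:4]#[CH:7].C[S:1][OH:6]>>CC(C)(CC#N)[C:4](=[CH2:7])[S@:1](C)=[O:6]`: C7-H6 and C4-S1 form, and O6-H6 breaks. The step drawn here, read from left to right, is a syn addition of a sulfenic acid to an alkyne over five centres, giving the vinyl sulfoxide. The alkyne is `[CH:7]#[C:4]C(C)(C)CC#N`, with a terminal triple bond between C4 and C7. C7 carries one hydrogen. C4 is joined to a quaternary carbon that bears two methyl groups and a methylene group, and that methylene group ends in the cyano group. The sulfenic acid is `C[S:1][OH:6]`, in which S1 bears a methyl group and O6, and O6 bears H6. The product is `[CH2:7]=[C:4]([S@:1](C)=[O:6])C(C)(C)CC#N`. C7-C4, a triple bond in the alkyne, is a double bond there. C7 is now a methylene end with two hydrogens, the former H6 among them, and C4 bears S1 beside the quaternary carbon. S1 carries its methyl group, C4 and a double bond to O6, and it is drawn as a stereocentre. Electronic energies in the gas phase, barriers from the separated molecules; both levels on geometries from B3LYP-D3(BJ)/def2-SVP. 15.2 kcal/mol at B3LYP/def2-SVP, 6.5 kcal/mol at B3LYP-D3(BJ)/def2-SVP: this step's barrier moves by -8.7 kcal/mol between the two. In its class 338 steps are computed alike, median move -6.4 kcal/mol; between -9.1 kcal/mol and -5.1 kcal/mol fall eight of ten moves: this step lies inside that span. For a next step of this class computed alike, add the class's median to its barrier at B3LYP/def2-SVP and allow 2.7 kcal/mol either way for the barrier at B3LYP-D3(BJ)/def2-SVP: among the steps counted the allowance covered eight of ten or more. If nothing is added, this step's barrier at B3LYP/def2-SVP is 8.7 kcal/mol off the one at B3LYP-D3(BJ)/def2-SVP; the sum with the median, 8.8 kcal/mol, is 2.3 kcal/mol off, within the allowance. This step is one of the 338 steps counted.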